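In `CC(C)(C)/[CH:4]=[CH:5]/[CH2:9][N+:8](C)(C)[O-:6]>>CC(C)(C)[C@H:4]([CH:5]=[CH2:9])[O:6][N:8](C)C`, the bond C4-O6 has to be made and the bond C9-N8 has to be broken. As drawn, from left to right, this step is a [2,3]-Meisenheimer rearrangement of an allylic amine oxide.

What is the reactant? It is an overall neutral molecule with two formal charges: N8 carries the positive one, and O6, bonded to N8, carries the negative one. N8 also bears two methyl groups and the methylene carbon C9. C9 is joined to C5, and C5 is joined to C4 by a trans double bond. C4 carries a tert-butyl group and one hydrogen.

What becomes of the three-carbon chain from C4 to C9? C4-C5 drops to a single bond. C5-C9 rises to a double bond, and C9 ends up as a terminal methylene group.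

What is the product? It is an uncharged molecule in which O6 links C4 to N8. C4 is a stereocentre, drawn in one configuration, and it bears O6, C5, the tert-butyl group and one hydrogen.

Every barrier here is an electronic energy at B3LYP-D3(BJ)/def2-SVP; barriers are heights above the reactant at its lowest located minimum; the structures are the gas-phase ones throughout, and a solvent model is laid on them in single-point calculations. This step's barrier is 9.6 kcal/mol in the gas phase and 16.0 kcal/mol in a conductor-like polarizable continuum model of acetonitrile: a change of +6.4 kcal/mol. In the class as counted, 45 steps, the same change of medium shifts the barrier by +4.3 kcal/mol in the median, and by +2.0 kcal/mol to +5.6 kcal/mol in eight of ten; this step, itself counted, lies above that span. As for a further step of this class, the estimate of the barrier in the conductor-like model of acetonitrile is the value in the gas phase plus 4.3 kcal/mol; that estimate has a margin of 2.3 kcal/mol, the farthest that the span runs from its median; the margin tells how well the one medium's barrier can stand in for the other's, nothing on the continuum model's accuracy; with 2.3 kcal/mol of margin on 4.3 kcal/mol, eight cases of ten share the sign of the shift, while its size runs from +2.0 kcal/mol to +5.6 kcal/mol. Taking this step as the case, 9.6 kcal/mol plus 4.3 kcal/mol is 13.9 kcal/mol; the calculation in the conductor-like model of acetonitrile gives 16.0 kcal/mol, so that 2.1 kcal/mol lies between the two, inside the margin; had nothing been added, 6.4 kcal/mol would lie between the two; the margin goes by the span's longer side, so a step past the end that lies nearer the median may still be inside it. B3LYP-D3(BJ)/def2-SVP puts this step's gas-phase barrier too low: on the same geometries ωB97M-V/def2-TZVP gives 20.6 kcal/mol.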